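Bonds to make and break in `C[O:8][C@H:2]1C[C@H:5]1CO>>C[O+:8]=[C-:2]C[CH2:5]CO`: C5-H2 forms, C2-H2 breaks, C2-C5 breaks, and O8-C2 rises to a double bond. Its class: steps of two public data sets, computed anew, in which bonds between the same elements form, break and change their order in the same pattern.

The reactant is built on a three-membered carbon ring, made up of C2, C5 and one unlabelled methylene carbon. C2 carries H2 and the methoxy group, attached through O8, whose other bond goes to the methyl carbon. C5 carries one hydrogen of its own and a hydroxymethyl group. Both C2 and C5 are stereocentres as drawn. The step is an isomerisation of a neutral molecule: the two sides of the arrow hold the same atoms and the same overall charge.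

The methylene carbon keeps its two hydrogens and stays bonded to C2 and to C5. The hydroxymethyl group stays on C5, and none of its bonds is among those that change. The methyl group stays on O8. H2 is the one atom that changes its partner, passing from C2 to C5, and the ring opens at C2-C5.

The product is an open chain. C5 is now a methylene carbon bearing the former H2, its original hydrogen, the hydroxymethyl group and the old ring methylene. C2 bears no hydrogen and has two neighbours, that ring methylene and O8, and it is drawn with a formal negative charge. O8 is doubly bonded to C2 and is drawn with a formal positive charge.

At the saddle point, C2, C5 and H2 form a three-membered ring of reacting atoms, and O8-C2 lies outside that ring.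

Geometries from B3LYP-D3(BJ)/def2-SVP; on them electronic energies in the gas phase, barriers from the minimum at the reactant end of the path. 59.4 kcal/mol at M06-2X/def2-TZVP, 57.1 kcal/mol at ωB97M-V/def2-TZVP: this step's barrier moves by -2.3 kcal/mol between the two. Over 223 steps of the class, computed alike, that change has a median of -0.8 kcal/mol; its middle eight tenths run from -2.2 kcal/mol to -0.2 kcal/mol: this step lies under the lower end of that span. A next step of this class computed alike: its barrier at M06-2X/def2-TZVP plus the class's median, give or take 1.4 kcal/mol, is what to expect at ωB97M-V/def2-TZVP: it held in eight of ten or more of these steps. On this step itself 59.4 kcal/mol with the median added gives 58.6 kcal/mol, 1.5 kcal/mol from the 57.1 kcal/mol at ωB97M-V/def2-TZVP: outside that allowance; taken as it is, the barrier at M06-2X/def2-TZVP misses that at ωB97M-V/def2-TZVP by 2.3 kcal/mol; this step is one of the 223 steps counted.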